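In `C[C:3]#[CH:5].CCC[S:8][OH:1]>>CCC[S@@:8](/[CH:5]=[CH:3]/C)=[O:1]`, which bonds are made and broken, and what does the calculation say about the barrier of this step?

Two bonds have to be made, C3-H1 and C5-S8, and one has to be broken, O1-H1. The step drawn here, read from left to right, is a syn addition of a sulfenic acid to an alkyne over five centres, giving the vinyl sulfoxide. The alkyne `C[C:3]#[CH:5]` has a methyl group on C3 and a hydrogen on C5, the end carbon of the triple bond. The sulfenic acid `CCC[S:8][OH:1]` has a propyl chain on S8, and S8 is bonded to O1, which carries H1. In the vinyl sulfoxide `CCC[S@@:8](/[CH:5]=[CH:3]/C)=[O:1]`, C3 carries the methyl group and the former H1, C5 carries its hydrogen and S8, and C3-C5 is drawn as a double bond where the alkyne has a triple one. The sulfur-oxygen bond, single in the acid, is drawn double in the product. Across the carbon-carbon double bond, the methyl group and S8 stand trans.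

The barriers told here are electronic energies, all at B3LYP-D3(BJ)/def2-SVP; each barrier stands above the separated molecules; no structure was relaxed in a solvent model: each such model acts on the gas-phase geometries as they are. The barrier of this step is 11.8 kcal/mol in the gas phase, 15.0 kcal/mol in a conductor-like polarizable continuum model of acetonitrile; the shift with the change of medium is +3.2 kcal/mol. Taking the 338 counted steps of the class together, eight of ten shifts lie from +2.3 kcal/mol to +3.7 kcal/mol, around a median of +3.0 kcal/mol; this step, itself counted, lies within that span. For a further step that belongs to this class, the class's rule gives that step's barrier in the conductor-like model of acetonitrile as the one in the gas phase plus 3.0 kcal/mol; the margin on that is 0.7 kcal/mol (so far does the span reach from its median); the margin tells how well the one medium's barrier can stand in for the other's, nothing on the continuum model's accuracy. Worked through for this step, 11.8 kcal/mol plus 3.0 kcal/mol equals 14.8 kcal/mol; computed in the conductor-like model of acetonitrile, the barrier is 15.0 kcal/mol, and that leaves 0.2 kcal/mol, inside the margin; the barrier in the gas phase, left as it is, lies 3.2 kcal/mol from the value computed in the conductor-like model of acetonitrile.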